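`C[C:4](C)=[N+:5]=[N-:3].C[CH:8]=[S:9]`

Take nothing on trust, and begin with the ring of five atoms in which the bonds change: C4, N5, N3, C8 and S9. Here is what is drawn: `C[C:4](C)=[N+:5]=[N-:3].C[CH:8]=[S:9]>>C[C:4]1(C)[N:5]=[N:3][C@@H:8](C)[S:9]1`. As drawn, from left to right, this step is a 1,3-dipolar cycloaddition of a diazo compound to a thiocarbonyl group.

Read the left side with care. C4 carries two methyl groups and is joined to N5 by a double bond. N5 bears the formal positive charge, and N3, at the end of the chain, bears the formal negative charge. In the partner, C8 carries one methyl group and one hydrogen and is doubly bonded to S9. Nothing links the two molecules as drawn. On the right side, C4 is bonded to S9 and N3 is bonded to C8, so two bonds form and the ring closes. C4-N5 drops to a single bond, and S9-C8 drops to a single bond. N5 and N3 are drawn doubly bonded on both sides. The formal charges are gone, and C8 is drawn with a defined configuration.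

The drawing stops at connectivity, and the rest has to come from the calculation. Throughout, unless the sentence names something else, read every energy as electronic energy at B3LYP-D3(BJ)/def2-SVP in the gas phase and every barrier as measured from the complex of the two partners. As for terms, by bond order is meant the Wiberg bond order in the IAO basis, by charge the IAO charge.

Look at C4 and S9, and at N3 and C8. How far apart do these pairs stand at a point on the path, and at what energy? 26% of the way along the stretch of the path in which the bonds change, the electronic energy at B3LYP-D3(BJ)/def2-SVP in the gas phase lies 2.7 kcal/mol above the complex of the two partners; C4-S9 measures 2.60 Å (bond order 0.20), N3-C8 measures 2.35 Å (0.23).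

Where does the transition state lie? 33% of the stretch of the path in which the bonds change lies before the transition state. By which yardstick can that place be judged, and with what verdict? Early or late is judged here by the bond orders: on average the two forming bonds have come 25% of their way at the transition state (early under 40%, late over 60%), which makes it early; the place on the way, in per cent of the stretch, is a second measure.

How high is the transition state? The calculation finds a barrier of 2.9 kcal/mol above the complex of the two partners, in electronic energy at B3LYP-D3(BJ)/def2-SVP in the gas phase. Beside it stands a barrier of 3.3 kcal/mol above the complex of the two partners, in electronic energy at ωB97M-V/def2-TZVP//B3LYP-D3(BJ)/def2-SVP in the gas phase. The path has a single stage.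

C4-S9 and N3-C8 remain to be checked once more. What do they measure beyond the transition state? 51% of the way along the stretch of the path in which the bonds change, the electronic energy at B3LYP-D3(BJ)/def2-SVP in the gas phase lies 0.8 kcal/mol above the complex of the two partners; C4-S9 measures 2.40 Å (bond order 0.46), N3-C8 measures 2.05 Å (0.49). The path goes on beyond the point at 51% of that stretch: the energy there is still 28.7 kcal/mol above the minimum at the product end of the path. The calculation gives a -27.9 kcal/mol reaction energy between the minima at the two ends of the path, in electronic energy at B3LYP-D3(BJ)/def2-SVP in the gas phase. For steps of this kind the more reliable ωB97M-V/def2-TZVP puts the reaction energy about 8 kcal/mol lower than B3LYP-D3(BJ)/def2-SVP does, which would make it about -36 kcal/mol for this step.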